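How high is the barrier for this cobalt hydride to pass its hydrogen to the alkene? Turn first to the step, from the cobalt alkene hydride complex to the cobalt alkyl: `[CoH:3]<-1(<-[P:4](c2ccccc2)(c2ccccc2)c2ccccc2)(<-[C-]#[O+])(<-[C-:1]#[O+])<-[CH:5](=[CH2:6]1)CCCc1c(OC)nccn1>>[Co:3](<-[P:4](c1ccccc1)(c1ccccc1)c1ccccc1)([CH2:6][CH2:5]CCCc1nccnc1OC)(<-[C-]#[O+])<-[C-:1]#[O+]`. An arrow marks a ligand atom that lends electrons to the metal, and neighbouring carbons with arrows are held side-on as one unit. In the starting complex Co3 holds triphenylphosphine and two carbon monoxide ligands. Co3 also carries the hydride H3 and the alkene C5-C6, where C6 is the terminal carbon and the chain on C5 ends in a methoxypyrazine ring. In kind, the step is an insertion of an alkene into a cobalt-hydrogen bond that gives the linear alkyl. In the end drawing C6 is bonded to Co3, and the chain with its ring stays on C5. OrbMol v2 (a neural network potential) supplied both geometries and energies; OrbMol v2 imitates ωB97M-V/def2-TZVPD, and a small network taught at this level on similar steps corrected energies and geometries alike. C5-H3 forms while Co3-H3 and Co3-C5 turn into an agostic contact.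

The forecaster saw the drawing, the kind of step, the method and a note on the starting form, and no number. The forecaster judged the start a crowded, saturated complex in which the hydride sat beside the bulky phosphine and the alkene lay out of line with Co3-H3. It reasoned that the alkene had to turn first and that this cost added to the insertion, though a loosely held alkene made the turn fairly cheap. It expected hydrogen migration on a first-row metal to be easy, because a spherical hydrogen orbital can bond in two directions at once, and it settled on a moderate barrier. It pictured a tight saddle point with the hydrogen still near the metal and the agostic contact forming only gradually. It reasoned that the product, an unsaturated alkyl, lost the hold on the alkene but gained a strong metal-carbon bond at the unhindered C6, while an agostic contact and relief of crowding recovered part of the cost. It judged the whole step roughly thermoneutral and slightly uphill.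

Barriers count from the starting form, as gas-phase electronic energy. The answer is a barrier that comes to 4.0 kcal/mol. One starting conformer stands behind the barrier. For the barrier the forecast was 12.0 kcal/mol, 8.0 kcal/mol too high. The step ends 2.8 kcal/mol below its start, which leaves a barrier of 6.8 kcal/mol for the way back. The forecast of 3.0 kcal/mol for the end minus the start proved 5.8 kcal/mol too high. Zero-point energy is left out of the electronic energies, and a hydrogen moves in this step. At the start the alkene lies across the line from Co3 to H3, and at the saddle point it is still partly turned. In the reactant form Co3-H3 is 1.47 Å, at the saddle point 1.49 Å, in the product form 1.71 Å. On Co3-H3 at the saddle the forecaster offered 1.55 Å, which is 0.06 Å too long. At the saddle point C5-H3 is 1.64 Å, in the product form 1.18 Å. For C5-H3 in the transition structure the forecast stood at 1.70 Å, 0.06 Å too long. In the reactant form Co3-C5 is 2.12 Å, at the saddle point 2.12 Å, in the product form 2.20 Å. In the reactant form C5-C6 is 1.39 Å, at the saddle point 1.41 Å, in the product form 1.49 Å. Co3-C6 passes from 2.05 Å at the saddle point to 1.97 Å in the product form. Co3-P4 stands at 2.21 Å in the transition structure, against 2.16 Å in the reactant form and 2.22 Å in the product form. In the reactant form Co3-C1 is 1.79 Å, at the saddle point 1.77 Å, in the product form 1.75 Å. It is not drawn, but at the end H3 and C5 are still held by Co3, an agostic contact. On Co3, P4 starts beside H3, and at the end it still stands beside H3. All three points were calculated as singlets. One arrangement of the ligands was computed. No other reactive group of the molecule was examined. This is one step of the cycle, from a complex taken as formed. Which carbon ends on cobalt was set by the drawing and not found by the calculation.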